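Two small molecules meet here, `C/[CH:3]=[N+:7](/C)[O-:9]` and `FC(F)(F)OC[C:5]#[CH:6]`. On one side, C3 bears a methyl group and one hydrogen and is drawn doubly bonded to N7. N7 bears a further methyl group and O9, with a formal positive charge on N7 and a formal negative charge on O9. On the other side, C5 and C6 are joined by a triple bond. C6 bears one hydrogen and nothing else, while C5 bears a methylene group, and that methylene group is linked through oxygen to the trifluoromethyl group. The two ends of the triple bond differ, and so do C3 and O9, so two pairings can be drawn.

Each pairing makes two new bonds and closes a ring of five atoms. The substituted carbon at oxygen path, `C/[CH:3]=[N+:7](/C)[O-:9].FC(F)(F)OC[C:5]#[CH:6]>>C[C@H:3]1[N:7](C)[O:9][C:5](COC(F)(F)F)=[CH:6]1`, forms C3-C6 and O9-C5. The substituted carbon at carbon path, `C/[CH:3]=[N+:7](/C)[O-:9].FC(F)(F)OC[C:5]#[CH:6]>>C[C@H:3]1[N:7](C)[O:9][CH:6]=[C:5]1COC(F)(F)F`, forms C3-C5 and O9-C6. In the product of the substituted carbon at oxygen path, C5 is bonded to O9 and C6 to C3. In the product of the substituted carbon at carbon path, C5 is bonded to C3 and C6 to O9. On both paths C3-N7 is drawn double in the reactant and single in the product, and C5-C6 is drawn triple in the reactant and double in the product. Neither product carries a formal charge on N7 or O9.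

From these structures the forecaster reasoned that the trifluoromethoxy group would pull electrons out of the triple bond through the methylene group. It reasoned that the empty orbital of the triple bond would have its largest coefficient on the bare C6. It mistook C3 for the nucleophilic end, which in a nitrone such as this is the oxygen, O9, and so thought that C3 would seek out C6. Bonding C3 to C5 should also bring the methyl group on C3 into contact with the substituent on C5. The forecaster expected that the substituted carbon at oxygen path would have the lower barrier on both counts.

Unless something else is named, an energy here is an electronic energy at ωB97M-V/def2-TZVP on geometries from B3LYP-D3(BJ)/def2-SVP in the gas phase and a barrier is counted from the separated molecules. The blind forecast that the substituted carbon at oxygen path would have the lower barrier does not hold: the barrier in electronic energy above the separated molecules at ωB97M-V/def2-TZVP//B3LYP-D3(BJ)/def2-SVP in the gas phase on the substituted carbon at carbon path, 10.4 kcal/mol, and that on the substituted carbon at oxygen path, 10.5 kcal/mol, are about the same. The barrier in electronic energy above the separated molecules at ωB97M-V/def2-TZVP//B3LYP-D3(BJ)/def2-SVP in the gas phase of the substituted carbon at oxygen path and that of the substituted carbon at carbon path lie 0.1 kcal/mol apart, which counts as about the same. The substituted carbon at carbon path and the substituted carbon at oxygen path lie too close to name a winner. Each path ends at its ring product, and the reaction energy in electronic energy between the separate, relaxed molecules of the two sides at ωB97M-V/def2-TZVP//B3LYP-D3(BJ)/def2-SVP in the gas phase on the substituted carbon at carbon path, -52.2 kcal/mol, and that on the substituted carbon at oxygen path, -51.5 kcal/mol, are about the same.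

What can still be compared is the state of the bonds at each saddle point. For this comparison, the bond orders are of Wiberg's kind, in the IAO basis, at B3LYP-D3(BJ)/def2-SVP. As to position along the path, the transition state is early in both paths. Take the path that joins C3 to C6. C3-C6 has covered 36% of the way to its product bond order at the transition state of the substituted carbon at oxygen path, and O9-C5 has covered 26% of the way to its product bond order. Now the path that joins C3 to C5. C3-C5 has covered 29% of the way to its product bond order at the transition state of the substituted carbon at carbon path, and O9-C6 has covered 33% of the way to its product bond order. Within that saddle point, at the transition state of the substituted carbon at carbon path, O9-C6 and C3-C5 are about equally far along. Setting the two paths side by side, the mean share of their change in bond order that the two forming bonds have made at the transition state of the substituted carbon at carbon path, 31%, and that at the transition state of the substituted carbon at oxygen path, 31%, are about the same. How evenly the two new bonds share that progress is a separate matter: the synchronicity at the transition state of the substituted carbon at carbon path, 0.94, is larger than that at the transition state of the substituted carbon at oxygen path, 0.85. The same two saddle points also carry a second pair of barriers, and the barrier in electronic energy above the separated molecules at B3LYP-D3(BJ)/def2-SVP in the gas phase on the substituted carbon at carbon path, 4.9 kcal/mol, and that on the substituted carbon at oxygen path, 5.2 kcal/mol, are about the same.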